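`CC(C)OC(C)(C)[CH:7]=[O+:5][BH3-:9]`

On the left, C7 is a carbonyl carbon with one hydrogen of its own, and its other neighbour is a carbon bearing two methyl groups and an isopropoxy group; O5 on C7 carries a boron, B9, with three hydrogens, one of them named H9: `CC(C)OC(C)(C)[CH:7]=[O+:5][BH3-:9]>>CC(C)OC(C)(C)[CH2:7][O:5][BH2:9]`. As drawn, from left to right, this step is a hydride shift from boron to carbon in the Lewis adduct of a borane and a carbonyl compound. O5 is drawn with a formal plus charge and B9 with a formal minus charge. The oxygen of the isopropoxy group stands two bonds from C7. H9 passes from B9 to C7: the H9-C7 bond forms and the B9-H9 bond breaks. The C7-O5 bond drops to a single bond. In the product, C7 is a methylene carbon bonded to O5. O5 has two single bonds, one to C7 and one to B9, and no formal charge. B9 has three neighbours, two hydrogens and O5, and no formal charge. Barriers are heights above the reactant at its lowest located minimum; every barrier here is an electronic energy at B3LYP-D3(BJ)/def2-SVP; no structure was relaxed in a solvent model: each such model acts on the gas-phase geometries as they are. For this step the calculation gives a barrier of 14.9 kcal/mol in the gas phase and of 18.1 kcal/mol in a conductor-like polarizable continuum model of acetonitrile, a shift of +3.2 kcal/mol with the change of medium. Taking the 257 counted steps of the class together, a median shift of +2.8 kcal/mol is found, and a span of +2.0 kcal/mol to +3.4 kcal/mol for eight of ten; this step belongs to those counted and lies within that span. As for a further step of this class, add 2.8 kcal/mol to its barrier in the gas phase to estimate the one in the conductor-like model of acetonitrile; that estimate has a margin of 0.8 kcal/mol, the farthest that the span runs from its median; that margin is on the change of medium alone. For the step at hand, 14.9 kcal/mol plus 2.8 kcal/mol gives 17.7 kcal/mol; the calculation in the conductor-like model of acetonitrile gives 18.1 kcal/mol; the two lie 0.4 kcal/mol apart, inside the margin; with nothing added the gap would be 3.2 kcal/mol.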